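`c1ccc([C:5]#[N+:7][CH2-:8])cc1.FC(F)(F)C[C:9]#[CH:3]>>FC(F)(F)C[C:9]1=[CH:3][CH2:8][N:7]=[C:5]1c1ccccc1`

`c1ccc([C:5]#[N+:7][CH2-:8])cc1.COCC[C:9]#[CH:3]>>COCC[C:9]1=[CH:3][CH2:8][N:7]=[C:5]1c1ccccc1`

As drawn, from left to right, either reaction is a 1,3-dipolar cycloaddition of a nitrile ylide to an alkyne.

The trifluoromethyl member and the methoxymethyl member start from the same nitrile ylide. Its chain of three atoms begins at C5, which carries the phenyl ring, passes through N7, with a formal positive charge, and ends at the methylene carbon C8, with a formal negative charge. The partner in each member is an alkyne with a terminal carbon C3, which bears a hydrogen, and an internal carbon C9. In both reactions two bonds form, C5-C9 and C8-C3, and no bond breaks as drawn. The triple bond C9-C3 of the alkyne is drawn as a double bond in the product, and so is the triple bond C5-N7 of the nitrile ylide. A five-membered ring closes, made of C5, N7, C8, C3 and C9.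

One group differs. In both alkynes C9 bears a methylene carbon, and that methylene carries a trifluoromethyl group in the trifluoromethyl member and a methoxymethyl group in the methoxymethyl member. The changed group stands not on a reacting atom but on an atom next to one: one methylene carbon lies between it and C9. Each product is a ring of one nitrogen and four carbons with two double bonds, one between two carbons and one between carbon and nitrogen. It keeps the phenyl ring on C5 and the side chain on C9.

At 1.0 kcal/mol or less a gap counts as too close to call; the two barriers have one kind of zero: the separated molecules; one set of geometries, from B3LYP-D3(BJ)/def2-SVP, serves both kinds of energy, and the harmonic frequencies come from there too; the level B3LYP-D3(BJ)/def2-SVP and the gas phase hold for every barrier here; a zero-point-corrected energy holds the electronic energy and the zero-point energy of the harmonic vibrations.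

The barriers in electronic energy are 4.2 kcal/mol for the trifluoromethyl member and 5.4 kcal/mol for the methoxymethyl member; the trifluoromethyl member's is the lower by 1.2 kcal/mol.

In the zero-point-corrected energy the calculation gives 4.9 kcal/mol for the trifluoromethyl member and 6.3 kcal/mol for the methoxymethyl member; the gap is 1.4 kcal/mol, and the lower barrier is the trifluoromethyl member's.

The barriers move by +0.7 kcal/mol for the trifluoromethyl member and by +0.9 kcal/mol for the methoxymethyl member between electronic energy and the zero-point-corrected energy; the gap between the two, counted as the methoxymethyl member's barrier less the trifluoromethyl member's, changes from +1.2 kcal/mol to +1.4 kcal/mol, by 0.2 kcal/mol.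

Across 136 counted pairs of 153 reactions in this class, the median size of a barrier's move is 0.9 kcal/mol, that of a gap's move 0.2 kcal/mol; 0.4 kcal/mol or less holds for eight of ten gaps; 99 of the pairs have a gap that is called in electronic energy: in the zero-point-corrected energy the order is kept in 94 of these, turned round in none and too close to call in 5; the count holds this pair too.

For a further pair of this class, what the gap is in electronic energy serves as the estimate in the zero-point-corrected energy, and 0.4 kcal/mol is what eight of ten keep within; the barriers themselves move at least twice as far: 0.9 kcal/mol in the median against 0.2 kcal/mol; the 0.4 kcal/mol comes from the spread of the gaps' moves and holds nothing of the error of the harmonic treatment.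

This pair's own move of the gap, 0.2 kcal/mol, lies within the 0.4 kcal/mol of eight in ten; and the order stands: the lower barrier is the trifluoromethyl member's in electronic energy and in the zero-point-corrected energy.

How often such an estimate holds was counted on some computed cases of the class; for further cases it may hold less often.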